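Trust only what is drawn: `C[C:9](=[CH2:6])/[CH:3]=[CH:4]/COC/[CH:1]=[CH:7]/C>>C[C:9]1=[CH:3][C@H:4]2COC[C@H:1]2[C@H:7](C)[CH2:6]1`. C9 carries a methyl group and has the methylene end C6 beside it. C3 carries only hydrogen, and C7 carries the other methyl group. The four carbons C6, C9, C3 and C4 form a chain of alternating double and single bonds, while C1 and C7 hold a separate double bond. A tether of three atoms, with oxygen in the middle and a methylene group on each side, joins C4 to C1. Two bonds form, C6-C7 and C4-C1. C6-C9, C3-C4 and C7-C1 each drop to a single bond, and C9-C3 rises to a double bond. The product as drawn holds a six-membered ring of carbon atoms fused to a five-membered ring that contains the oxygen atom.

The step drawn here, read from left to right, is an intramolecular Diels-Alder reaction.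

What might one claim from the drawing alone? The forecaster reasoned that nothing would break, so the path should run in one stage. It reasoned that the methyl group on C9 would lower the barrier a little, and that the methyl group on C7 and the tether would raise it somewhat. The forecaster expected C4-C1 to change before C6-C7, since the tether would hold C4 and C1 close and neither would carry a methyl group. The transition state should be central, with the new bonds partly made and the old double bonds partly reorganized.

Each of those claims needs testing. Here the level is B3LYP-D3(BJ)/def2-SVP in the gas phase, energies are told in electronic energy and a barrier is measured from the minimum at the reactant end of the path, save where something else is named. By bond order is meant the Wiberg bond order in the IAO basis, by charge the IAO charge.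

How long are C6-C7 and C4-C1 on the climb? At 27% of the stretch of the path in which the bonds change, the electronic energy at B3LYP-D3(BJ)/def2-SVP in the gas phase is 18.0 kcal/mol above the minimum at the reactant end of the path, with C6-C7 at 2.45 Å (bond order 0.17), C4-C1 at 2.44 Å (0.15).

Where does the transition state sit? The transition state comes at 44% of the stretch of the path in which the bonds change. For its place by bond order, the blind forecast that the transition state would be central does not hold: the two forming bonds have made 34% of their change in bond order at the transition state, on average: by that measure (under 40% early, over 60% late) it is early; where it lies on the way, in per cent of the stretch, is another measure.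

How high is that saddle point? The calculation gives a barrier of 26.0 kcal/mol in electronic energy above the minimum at the reactant end of the path at ωB97M-V/def2-TZVP//B3LYP-D3(BJ)/def2-SVP in the gas phase. The path's own energies give a barrier of 21.1 kcal/mol in electronic energy above the minimum at the reactant end of the path at B3LYP-D3(BJ)/def2-SVP in the gas phase. The blind forecast of 27.0 kcal/mol for the barrier in electronic energy above the minimum at the reactant end of the path at B3LYP-D3(BJ)/def2-SVP in the gas phase proved 5.9 kcal/mol too high.

How many stages does the path run in? The blind forecast that the path would run in one stage holds: the path runs in one stage.

Do C6-C7 and C4-C1 change together or in turn? C6-C7 and C4-C1 are about equally far along at the transition state. C6-C7 is half changed at 52% of the stretch of the path in which the bonds change, and C4-C1 is half changed at 55% of that stretch. The blind forecast that C4-C1 would change before C6-C7 along the path stays open: the calculation does not settle it.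

What do C6-C7 and C4-C1 look like just past the saddle point? At 50% of the stretch of the path in which the bonds change, the electronic energy at B3LYP-D3(BJ)/def2-SVP in the gas phase is 20.3 kcal/mol above the minimum at the reactant end of the path, with C6-C7 at 2.17 Å (bond order 0.47), C4-C1 at 2.21 Å (0.41). From the point at 50% of that stretch the energy has 59.6 kcal/mol yet to fall to the minimum at the product end of the path. The whole step has a -39.3 kcal/mol reaction energy in electronic energy between the minima at the two ends of the path at B3LYP-D3(BJ)/def2-SVP in the gas phase.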